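What could the forecaster see, and what was hidden from it? It saw the two reactants, `C[C:9]#[N:6]` and `[CH3:5][NH:1][NH2:8]`, the two products, `[NH:1]=[CH2:5]` and `C/[C:9](=[N:6]/[H])[NH2:8]`, and the list of bonds that change. It saw no length, no bond order and no energy of the calculation.

What do the drawn structures alone say? N8-C9 forms and H5-N6 forms. C5-H5 breaks and N1-N8 breaks. The reacting atoms close a ring of six at the saddle point. In the reactant N8 is bonded to N1, and in the product it is bonded to C9.

How did the forecaster go on from there? The forecaster reasoned that the nitrogen-nitrogen bond was weak and that this would help. It reasoned that the nitrile carbon would draw a neutral amine only mildly. The forecaster judged the bond from C5 to H5 to be strong, and it thought that the ring would be awkward to build around a linear nitrile. The forecaster concluded that the climb should be costly. It reasoned that bond making and bond breaking would be balanced, so it expected a central transition state. The forecaster pictured N1-N8 as stretched but not severed, and it expected N8-C9 to be comparably incomplete.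

What has to be known first? The geometry of the six-membered ring. The calculation gives N8-C9 at 1.51 Å and H5-N6 at 1.56 Å and C5-H5 at 1.19 Å and N1-N8 at 1.84 Å at the transition state.

A length alone says only roughly how much of a bond is there, and a second kind of number is needed. On its definition: the bond orders are of Wiberg's kind, in the IAO basis and the charges are IAO charges, at B3LYP-D3(BJ)/def2-SVP on the data set's geometries. The calculation finds an N8-C9 bond order of 0.88 at the transition state and an N1-N8 bond order of 0.61. On how far each of these two has come: N8-C9 has made 77% of its change in bond order, and N1-N8 has made 41% of its change in bond order. On the two bonds to the hydrogen: H5-N6 has made 27% of its change in bond order, and C5-H5 has made 31% of its change in bond order. What of the four as a group? By the calculation, on average the four forming and breaking bonds stand at 44% of their change in bond order, and it gives a synchronicity of 0.75 at the transition state.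

How high is the saddle point, and from where is that counted? On the convention: barriers are counted from the separate reactants, each as the data set optimised it on its own; unless something else is named they are given in electronic energy, in the gas phase, at B3LYP-D3/TZVP. The RGD1 data set gives the energies, at B3LYP-D3/TZVP; ours, on the set's geometries, are the bond orders and charges, at B3LYP-D3(BJ)/def2-SVP; the set assigned the saddle point to this reaction with a trained classifier, and it reports no path followed from it at a DFT level. The calculation gives a barrier in electronic energy at B3LYP-D3/TZVP in the gas phase (above the separate reactants, each as the data set optimised it on its own) that comes to 65.7 kcal/mol. For the two sides it gives a reaction energy of -17.3 kcal/mol in electronic energy at B3LYP-D3/TZVP in the gas phase (between the molecules of the two sides, each as the data set optimised it on its own). For the way back it gives a reverse barrier in electronic energy at B3LYP-D3/TZVP in the gas phase (above the separate products, each as the data set optimised it on its own) that comes to 83.0 kcal/mol.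

Now the items one by one. On the barrier: the blind forecast of 48.0 kcal/mol for the barrier in electronic energy at B3LYP-D3/TZVP in the gas phase (above the separate reactants, each as the data set optimised it on its own) came out 17.7 kcal/mol too low. On the place of the transition state: the blind forecast that the transition state would be central holds: the transition state is central. On the new carbon-nitrogen bond: the blind forecast of 1.95 Å for N8-C9 at the transition state came out 0.44 Å too long. On the nitrogen-nitrogen bond: the forecast of 1.90 Å for N1-N8 came out 0.06 Å too long, which counts as a hit.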